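`[CH:9]#[N+:7][CH2-:4].FC(F)(F)c1ccc([C:3]#[CH:2])cc1>>FC(F)(F)c1ccc([C:3]2=[CH:2][CH:9]=[N:7][CH2:4]2)cc1`

`[CH:9]#[N+:7][CH2-:4].C[Si](C)(C)[C:3]#[CH:2]>>C[Si](C)(C)[C:3]1=[CH:2][CH:9]=[N:7][CH2:4]1`

The two reactions drawn here belong to one class: read from left to right, each is a 1,3-dipolar cycloaddition of a nitrile ylide to an alkyne.

A single group separates the two structures: the substituent on C3, a 4-(trifluoromethyl)phenyl ring in the 4-(trifluoromethyl)phenyl member and a trimethylsilyl group in the trimethylsilyl member. The nitrile ylide `[CH:9]#[N+:7][CH2-:4]` is the same molecule in both reactions. Its terminal carbon C9 carries one hydrogen and is triple-bonded to the positively charged N7, and N7 is joined to the negatively charged methylene carbon C4. The alkyne partner is `[CH:2]#[C:3]c1ccc(C(F)(F)F)cc1` in the 4-(trifluoromethyl)phenyl member and `[CH:2]#[C:3][Si](C)(C)C` in the trimethylsilyl member. Each is a terminal alkyne: C2 carries a hydrogen, and C3 carries the group. Two bonds form in both reactions: C9-C2 joins the terminal carbon of the ylide to the unsubstituted alkyne carbon, and C4-C3 joins the methylene carbon to the substituted alkyne carbon. No bond breaks. C2-C3, a triple bond in the alkyne, is a double bond in the product. The changed group thus stands directly on C3, an atom that gains a bond. In the 4-(trifluoromethyl)phenyl member, C3 is attached to a benzene ring carbon, with the trifluoromethyl group para to that carbon. In the trimethylsilyl member, C3 is attached to a silicon atom bearing three methyl groups. The products, `FC(F)(F)c1ccc([C:3]2=[CH:2][CH:9]=[N:7][CH2:4]2)cc1` and `C[Si](C)(C)[C:3]1=[CH:2][CH:9]=[N:7][CH2:4]1`, are neutral five-membered rings of C3, C2, C9, N7 and C4, and each ring holds a carbon-nitrogen double bond.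

One set of geometries, from B3LYP-D3(BJ)/def2-SVP, serves both kinds of energy, and the harmonic frequencies come from there too; all barriers here come from one level, B3LYP-D3(BJ)/def2-SVP, in the gas phase; both members' barriers are counted from the separated molecules; two barriers that lie 1.0 kcal/mol or less apart count as too close to call; for the free energies every molecule counts as an ideal gas at 1 atm and 298.15 K; from two separated molecules a barrier in free energy also counts the free motion that is lost when the two move as one at the saddle point, which the electronic energy leaves out.

In electronic energy the calculation gives 4.7 kcal/mol for the 4-(trifluoromethyl)phenyl member and 4.3 kcal/mol for the trimethylsilyl member; the gap, 0.4 kcal/mol, is too close to call.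

For the 4-(trifluoromethyl)phenyl member the barrier in free energy is 16.6 kcal/mol, for the trimethylsilyl member it is 15.5 kcal/mol: the two lie 1.1 kcal/mol apart, and the trimethylsilyl member has the lower barrier.

The change from electronic energy to free energy moves the 4-(trifluoromethyl)phenyl member's barrier by +11.9 kcal/mol and the trimethylsilyl member's by +11.2 kcal/mol; with its sign, as the trimethylsilyl member's barrier less the 4-(trifluoromethyl)phenyl member's, the gap reads -0.4 kcal/mol and then -1.1 kcal/mol: a move of 0.7 kcal/mol.

Across 136 counted pairs of 153 reactions in this class, the median size of a barrier's move is 12.6 kcal/mol, that of a gap's move 0.5 kcal/mol; 1.1 kcal/mol or less is the move of eight gaps in ten; among the 99 pairs with a called gap in electronic energy the order is the same in free energy for 86, the other way round for 1 and too close to call for 12; this pair is one of those counted.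

Should a further pair of this class come up, the gap in free energy is usually found within 1.1 kcal/mol of the gap in electronic energy; the barriers themselves move at least twice as far: 12.6 kcal/mol in the median against 0.5 kcal/mol; these numbers are on the change of the kind of energy alone, not on how true the harmonic treatment is.

This pair's gap moves by 0.7 kcal/mol, within the allowance of 1.1 kcal/mol; and an order that cannot be called in electronic energy is called in free energy: the lower barrier is the trimethylsilyl member's.

How often such an estimate holds was counted on some computed cases of the class; for further cases it may hold less often.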